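`Clc1ccc([C@H:9]2[CH:1]=[CH:3][CH2:7]2)cc1`

What happens to the barrier of a cyclobutene ring opening when the group on C9 is changed from 4-chlorophenyl to tert-butoxy?

Let us begin with what the drawings tell us, before any energy comes in. The two reactants are `Clc1ccc([C@H:9]2[CH:1]=[CH:3][CH2:7]2)cc1` and `CC(C)(C)O[C@H:9]1[CH:1]=[CH:3][CH2:7]1`. Each is a ring of four carbons. C9 carries one hydrogen and the varied group, and it is bonded to C1 and C7. C1 and C3 share the ring's double bond, and C7 is a methylene carbon. In one member an aryl carbon is attached to C9, and in the other an oxygen is attached there. The rest of the ring is the same in both.

Now write out the reactions, `Clc1ccc([C@H:9]2[CH:1]=[CH:3][CH2:7]2)cc1>>Clc1ccc(/[CH:9]=[CH:1]/[CH:3]=[CH2:7])cc1` and `CC(C)(C)O[C@H:9]1[CH:1]=[CH:3][CH2:7]1>>CC(C)(C)O/[CH:9]=[CH:1]/[CH:3]=[CH2:7]`. C9-C7 breaks. C9-C1 rises to a double bond, C3-C7 rises to a double bond, and C1-C3 drops to a single bond. The one change in structure therefore sits directly on an atom that loses a bond.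

Before the calculation, a forecaster looked at these structures alone. The forecaster reasoned that the oxygen lone pairs on C9 would mix with the breaking bond and the forming diene. It thought this mixing should stabilise the transition state substantially. The forecaster argued that the 4-chlorophenyl group would also donate by conjugation. It judged that such a group should be a weaker donor than an oxygen lone pair. The para chlorine was expected to weaken that aryl donation a little further. The forecaster concluded that the tert-butoxy member should have the lower barrier, and it guessed a size for the gap between the two.

Energies are given in electronic energy at ωB97M-V/def2-TZVP//B3LYP-D3(BJ)/def2-SVP in the gas phase, unless something else is named, and a barrier is counted from the reactant at its lowest located minimum. The blind forecast that the tert-butoxy member would have the lower barrier holds: the barrier in electronic energy above the reactant at its lowest located minimum at ωB97M-V/def2-TZVP//B3LYP-D3(BJ)/def2-SVP in the gas phase for the tert-butoxy member, 26.5 kcal/mol, is lower than that for the 4-chlorophenyl member, 31.3 kcal/mol. On the size of the gap, the blind forecast of 3.5 kcal/mol for the gap by which the tert-butoxy member would lie below the other, both barriers taken in electronic energy above the reactant at its lowest located minimum at ωB97M-V/def2-TZVP//B3LYP-D3(BJ)/def2-SVP in the gas phase, came out 1.3 kcal/mol too small, which counts as a hit. From one member to the other, the barrier in electronic energy above the reactant at its lowest located minimum at ωB97M-V/def2-TZVP//B3LYP-D3(BJ)/def2-SVP in the gas phase of the 4-chlorophenyl member lies 4.8 kcal/mol above that of the tert-butoxy member. Beside that comes a second pair of barriers, and the barrier in electronic energy above the reactant at its lowest located minimum at B3LYP-D3(BJ)/def2-SVP in the gas phase for the tert-butoxy member, 23.4 kcal/mol, is lower than that for the 4-chlorophenyl member, 27.3 kcal/mol.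

Next, let us look at each transition state in turn. The charges are IAO charges and the bond orders are of Wiberg's kind, in the IAO basis, at B3LYP-D3(BJ)/def2-SVP. The bond to ask about is C9-C7, the one that breaks at the carbon bearing the group. In the calculation, the share of its change in bond order that C9-C7 has made at the transition state of the tert-butoxy member, 46%, and that at the transition state of the 4-chlorophenyl member, 45%, are about the same. The transition state is central in both members. Both members end at a diene, and the reaction energy in electronic energy between the separate, relaxed molecules of the two sides at ωB97M-V/def2-TZVP//B3LYP-D3(BJ)/def2-SVP in the gas phase for the tert-butoxy member, -12.4 kcal/mol, and that for the 4-chlorophenyl member, -11.7 kcal/mol, are about the same.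

Now take the two ends of the breaking bond. At the carbon bearing the group, the charge on C9 at the transition state of the tert-butoxy member, 0.10 e, is more positive than that at the transition state of the 4-chlorophenyl member, -0.11 e. At the methylene end, the charge on C7 at the transition state of the tert-butoxy member, -0.33 e, is more negative than that at the transition state of the 4-chlorophenyl member, -0.26 e.

Does the charge on C7 go along with the barrier here?

In this pair the lower barrier in electronic energy above the reactant at its lowest located minimum at ωB97M-V/def2-TZVP//B3LYP-D3(BJ)/def2-SVP in the gas phase goes with the more negative charge on C7 at the transition state.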